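A: The bonds to change can be read straight off `Cc1cccc(-[n:8]2[n:2][c:4](C)[o:9][c:5]2=O)c1>>Cc1cccc([N-:8][N+:2]#[C:4]C)c1.O=[C:5]=[O:9]`: C4-O9 breaks and N8-C5 breaks, and no new bond forms between atoms that stood apart.

B: Nothing new at all? Then where do the electrons of those two bonds end up?

A: In bonds that already exist. C4-N2 rises to a triple bond from the double bond of the ring, and C5-O9 rises to a double bond.

B: Walk me round the ring as drawn, so that I have the atoms straight.

A: It has five atoms. N8 bears the tolyl group and is joined to N2 and C5. N2 is double-bonded to C4, which bears a methyl group. C4 is joined to O9, O9 is joined to C5, and C5 bears the carbonyl oxygen.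

B: So what leaves?

A: C5 and O9 leave with the carbonyl oxygen as carbon dioxide, `O=[C:5]=[O:9]`, in which C5 is double-bonded to both oxygens.

B: And what stays behind?

A: The open chain `C[C:4]#[N+:2][N-:8]c1cccc(C)c1`. Its methyl group stands on C4, C4 is triple-bonded to N2, N2 is joined to N8, and N8 carries the tolyl group. Every ring atom has a place: C5 and O9 in one product, and N8, N2 and C4 in the other.

B: What about the formal charges as drawn?

A: The reactant carries none, and neither does carbon dioxide. In the chain, N2 carries a formal plus and N8 a formal minus, and N2-N8 is drawn single on both sides of the arrow.

B: Does the tolyl group take part?

A: No bond in it changes, and the methyl group on C4 stays where it is.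

B: How high is the barrier from the ring to that chain and carbon dioxide?

A: Each number in a solvent rests on single points at the gas-phase geometries, in electronic energy at B3LYP-D3(BJ)/def2-SVP, and is set against the gas phase; the barrier is counted from the minimum at the reactant end of the path; up to 0.5 kcal/mol counts as about the same. The calculation finds a barrier of 54.3 kcal/mol in the gas phase.

B: For acetonitrile, the conductor-like model lowers the barrier by 4.2 kcal/mol; SMD lowers it by 4.0 kcal/mol.

A: For toluene, the conductor-like model lowers the barrier by 2.2 kcal/mol; SMD lowers it by 2.0 kcal/mol.

B: In the conductor-like model the barrier comes out 2.0 kcal/mol lower in acetonitrile than in toluene.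

A: The charges are IAO charges.

B: The labelled atoms are N8, N2, C4, O9 and C5 of the ring as drawn, and at them C4-O9 and N8-C5 break, C4-N2 rises to a triple bond and C5-O9 rises to a double bond.

A: The labelled atoms bear about as much charge, whatever its sign, at the transition state as at the reactant end of the path. In every 100 steps computed alike whose labelled atoms bear about as much charge, signs aside, at the transition state, acetonitrile in the conductor-like model lowers the barrier in 46, raises it in 18 and leaves it about the same in 36: this step belongs to the 46 with the lower barrier; in SMD acetonitrile lowers this step's barrier.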